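The question is how high the barrier of this step stands, how long the two forming bonds are at the transition state, and whether that transition state comes early or late. The forecaster could see the structures, the bonds that change, the level, the medium and what was asked, and it could see no number of the calculation. The reaction as drawn is `C1CC([C:2]([CH:9]=[C:6]=[O:4])=[O:7])C1.CO[C:5]#[CH:1]>>CO[c:5]1[o:7][c:2](C2CCC2)[cH:9][c:6](=[O:4])[cH:1]1`. As drawn, from left to right, this step is a [4+2] cycloaddition of an alpha-oxoketene with an alkyne to a 4H-pyran-4-one. Partner A is `[O:4]=[C:6]=[CH:9][C:2](=[O:7])C1CCC1`, which bears C2, O4, C6, O7 and C9, and partner B is `[CH:1]#[C:5]OC`, which bears C1 and C5.

In partner A, C6 is the central carbon of the ketene unit, double-bonded to O4 and to C9. C9 is joined to C2, the carbonyl carbon that holds O7 and the cyclobutyl group. The atoms C6, C9, C2 and O7 make a chain of four. In partner B, the triple bond joins C5, which carries the methoxy group, to C1, which carries a hydrogen. Two bonds form: O7-C5 and C6-C1. The product holds a six-membered ring, with the ketene oxygen left outside it as a carbonyl group.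

The forecaster reasoned that the acyl group should make the ketene carbon C6 more electrophilic. The forecaster reasoned that the methoxy group would make C1 nucleophilic and would leave C5 as the site where positive charge could be stabilized. It expected C1 to attack C6 with negative charge spreading onto O7, and it expected O7 to swing in to C5 only then. The forecaster pictured a transition state with C6-C1 already short and O7-C5 still open, and it expected the ring to be not yet closed in any real sense. The forecaster judged that ketenes should react readily with nucleophilic carbon, and it argued that so good a match of donor and acceptor should keep the barrier down. The forecaster concluded that the transition state should be early since the ring would still be open at that point.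

Now to the calculation, beginning with the geometry. The path has a single stage. The optimised transition state has C6-C1 measuring 2.11 Å at the transition state. The forecast of 2.10 Å for C6-C1 came out 0.01 Å too short, which counts as a hit. For the carbon-oxygen bond, the same structure has O7-C5 measuring 2.64 Å. The forecast of 2.70 Å for O7-C5 came out 0.06 Å too long, which counts as a hit. In the product, the two new bonds come to O7-C5 measuring 1.35 Å at the product end of the path and C6-C1 measuring 1.46 Å.

Bond orders are Wiberg bond orders in the IAO basis and charges are IAO charges, at B3LYP-D3(BJ)/def2-SVP. How far has each forming bond come? In the calculation, the bond order of O7-C5 at the transition state, 0.03, is smaller than that of C6-C1, 0.30. C6-C1 stands at 27% of its change in bond order at the transition state, and O7-C5 stands at 2% of its change in bond order. The two forming bonds have made 15% of their change in bond order on average. On where the transition state lies along the path, the blind forecast that the transition state would be early holds: the transition state is early. As for the sequence, along the path O7-C5 lags behind C6-C1.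

The bonds already present in the partners have their own values. Inside partner A, the transition state has C2-C9 with a bond order of 1.18 at the transition state, O7-C2 with a bond order of 1.66 and C9-C6 with a bond order of 1.47. At the ketene carbon the calculation has O4-C6 with a bond order of 1.95, and in partner B it has C5-C1 with a bond order of 2.40.

Charge comes next. Between the partners, partner A has taken up 0.23 e of charge at the transition state, and partner B has given up 0.23 e of charge at the transition state. At the ketene carbon the path runs from 0.51 e on C6 at the reactant end of the path to 0.44 e on C6 at the transition state. At the alkyne terminus it runs from -0.35 e on C1 at the reactant end of the path to -0.33 e on C1 at the transition state. At the methoxy-bearing carbon it runs from 0.16 e on C5 at the reactant end of the path to 0.27 e on C5 at the transition state. At the carbonyl oxygen it runs from -0.46 e on O7 at the reactant end of the path to -0.51 e on O7 at the transition state.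

Energy remains. What follows is free energy (harmonic, 1 M) at ωB97M-V/def2-TZVP on geometries from B3LYP-D3(BJ)/def2-SVP in the gas phase wherever nothing else is named, with each barrier counted from the complex of the two partners. For the step as a whole, the calculation gives a reaction energy of -55.2 kcal/mol in free energy (harmonic, 1 M) between the minima at the two ends of the path at ωB97M-V/def2-TZVP//B3LYP-D3(BJ)/def2-SVP in the gas phase. The computed result for the final item is a barrier of 17.9 kcal/mol in free energy (harmonic, 1 M) above the complex of the two partners at ωB97M-V/def2-TZVP//B3LYP-D3(BJ)/def2-SVP in the gas phase. The blind forecast of 14.0 kcal/mol for the barrier in free energy (harmonic, 1 M) above the complex of the two partners at ωB97M-V/def2-TZVP//B3LYP-D3(BJ)/def2-SVP in the gas phase came out 3.9 kcal/mol too low.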